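Draw the two reactions side by side and the diene is the same in both: `[CH2:6]=[CH:3]/[CH:9]=[CH:4]/C#N`, with the cyano group on C4 and a bare methylene end at C6. The aldehyde is what changes. The isopropyl member brings `CC(C)[CH:2]=[O:7]`, and the cyclopropyl member brings `[O:7]=[CH:2]C1CC1`. The varied group sits on C2, the carbonyl carbon, and C2 is itself a reacting atom. The carbon attached to C2 carries two other carbons in both aldehydes. In one they are separate methyl groups, and in the other they are tied back into a three-membered ring.

The bonds to watch can be read off the drawing. C6-C2 and C4-O7 form, C3-C9 rises to a double bond, and C6-C3, C9-C4 and C2-O7 drop to single bonds. The product is a ring of six atoms with the cyano group on C4 and the varied group on C2.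

The forecaster reasoned that the cyclopropyl ring would push a little electron density into the carbonyl through its bent bonds. That should nudge the cyclopropyl barrier upward, though the forecaster judged the effect small. The forecaster expected the isopropyl group to have to turn a methyl group toward the diene. The flat cyclopropyl ring should present a thinner profile to the diene. The forecaster concluded that this second effect would outweigh the first. It expected the cyclopropyl member to have the lower barrier and guessed a figure for the gap.

Barriers are counted from the separated molecules; unless something else is named they are given in electronic energy, in the gas phase, at ωB97M-V/def2-TZVP//B3LYP-D3(BJ)/def2-SVP. The blind forecast that the cyclopropyl member would have the lower barrier does not hold: the barrier in electronic energy above the separated molecules at ωB97M-V/def2-TZVP//B3LYP-D3(BJ)/def2-SVP in the gas phase for the isopropyl member, 28.7 kcal/mol, is lower than that for the cyclopropyl member, 31.1 kcal/mol. On the size of the gap, the blind forecast of 1.5 kcal/mol for the gap by which the cyclopropyl member would lie below the other, both barriers taken in electronic energy above the separated molecules at ωB97M-V/def2-TZVP//B3LYP-D3(BJ)/def2-SVP in the gas phase, came out 3.9 kcal/mol too large. Member against member, the barrier in electronic energy above the separated molecules at ωB97M-V/def2-TZVP//B3LYP-D3(BJ)/def2-SVP in the gas phase of the isopropyl member lies 2.4 kcal/mol below that of the cyclopropyl member.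

Now for the transition state of each member, an endo arrangement in which the reacting atoms form a ring of six atoms. By bond order is meant the Wiberg bond order in the IAO basis, by charge the IAO charge, at B3LYP-D3(BJ)/def2-SVP. The varied group stands on C2. The bond to ask about is C6-C2, then C4-O7 across the ring, and then the charges on the four atoms that take part in those two bonds. The two members are about the same in the C6-C2 distance, the C4-O7 distance, the charge on C6, the charge on C4, the charge on C2 and the charge on O7, all at the transition state. As for the place of the transition state on the path, the transition state is central in both members.

The step ends at `CC(C)[C@H]1CC=C[C@@H](C#N)O1` for the isopropyl member and at `N#C[C@@H]1C=CC[C@H](C2CC2)O1` for the cyclopropyl member. Between those end points and the starting materials, the reaction energy in electronic energy between the separate, relaxed molecules of the two sides at ωB97M-V/def2-TZVP//B3LYP-D3(BJ)/def2-SVP in the gas phase for the cyclopropyl member, -19.6 kcal/mol, is higher than that for the isopropyl member, -21.8 kcal/mol. Beside the barriers above, the barrier in electronic energy above the separated molecules at B3LYP-D3(BJ)/def2-SVP in the gas phase for the isopropyl member, 24.2 kcal/mol, is lower than that for the cyclopropyl member, 27.0 kcal/mol.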